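Both reactions start from a six-membered cyclic ester with a methoxy group on its ring double bond, and both end in carbon dioxide and a diene. The first of them is written with labels as `CO[C:9]1=[C:3](O[Si](C)(C)C)[CH2:4][C:2](=O)[O:5][CH2:1]1>>CO[C:9]([C:3](O[Si](C)(C)C)=[CH2:4])=[CH2:1].O=[C:2]=[O:5]`, the second as `CO[C:9]1=[C:3](C=O)[CH2:4][C:2](=O)[O:5][CH2:1]1>>CO[C:9]([C:3](C=O)=[CH2:4])=[CH2:1].O=[C:2]=[O:5]`. In each, the ring opens at two places: C4-C2 breaks and C1-O5 breaks, in the same step. Along the carbon chain that remains, C4-C3 rises to a double bond, C9-C1 rises to a double bond and C3-C9 drops to a single bond, and O5-C2 gains double-bond character in the carbon dioxide. The methoxy group stays on C9 throughout.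

The one difference sits on C3. The trimethylsiloxy member `CO[C:9]1=[C:3](O[Si](C)(C)C)[CH2:4][C:2](=O)[O:5][CH2:1]1` carries its group there through oxygen, the formyl member `CO[C:9]1=[C:3](C=O)[CH2:4][C:2](=O)[O:5][CH2:1]1` through carbon. C3 is itself among the reacting atoms: it belongs to C4-C3 and to C3-C9, and both of these change order. C3 keeps its three neighbours, and C4, joined to C3, loses its bond to C2. What does this exchange on C3 do to the barrier? At the transition state, how far has each breaking bond come, and how evenly do the bonds change? Where does each step end?

Barriers are counted from the reactant at its lowest located minimum; unless something else is named they are given in electronic energy, in the gas phase, at ωB97M-V/def2-TZVP//B3LYP-D3(BJ)/def2-SVP. In the calculation, from the trimethylsiloxy member to the formyl member the barrier in electronic energy above the reactant at its lowest located minimum at ωB97M-V/def2-TZVP//B3LYP-D3(BJ)/def2-SVP in the gas phase goes up by 15.8 kcal/mol, from 36.6 kcal/mol to 52.4 kcal/mol. Beside these barriers stands a second pair: the barrier in electronic energy above the reactant at its lowest located minimum at B3LYP-D3(BJ)/def2-SVP in the gas phase for the formyl member, 45.8 kcal/mol, is higher than that for the trimethylsiloxy member, 30.8 kcal/mol.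

Now the transition states of the two members, taken one bond at a time. Bond orders are Wiberg bond orders in the IAO basis, at B3LYP-D3(BJ)/def2-SVP. The varied group stands on C3, and C4 is bonded to C3. The bond to ask about next is C4-C2. The share of its change in bond order that C4-C2 has made at the transition state of the formyl member, 35%, is larger than that at the transition state of the trimethylsiloxy member, 21%. The other breaking bond is C1-O5, with C1 joined to C9 and C9 joined to C3. For this bond, the share of its change in bond order that C1-O5 has made at the transition state of the trimethylsiloxy member, 68%, and that at the transition state of the formyl member, 69%, are about the same. Which of the two breaking bonds has come further in each member? At the transition state of the trimethylsiloxy member, C1-O5 is further along than C4-C2, and at the transition state of the formyl member, C1-O5 is further along than C4-C2. Taking the two breaking bonds as a pair, the mean share of their change in bond order that the two breaking bonds have made at the transition state of the trimethylsiloxy member, 45%, is smaller than that at the transition state of the formyl member, 52%. The evenness of the change comes next: the synchronicity at the transition state of the trimethylsiloxy member, 0.48, is smaller than that at the transition state of the formyl member, 0.67. For the position on the path, the transition state is central in both members. That leaves the end of the step: the reaction energy in electronic energy between the separate, relaxed molecules of the two sides at ωB97M-V/def2-TZVP//B3LYP-D3(BJ)/def2-SVP in the gas phase for the formyl member, -0.9 kcal/mol, is higher than that for the trimethylsiloxy member, -3.7 kcal/mol.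

Does the progress of C4-C2 at the transition state go along with the barrier here?

In this pair the lower barrier in electronic energy above the reactant at its lowest located minimum at ωB97M-V/def2-TZVP//B3LYP-D3(BJ)/def2-SVP in the gas phase goes with the smaller share of its change in bond order that C4-C2 has made at the transition state.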